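Read the two reactants as drawn. The methyl member is `[H]/[N:4]=[C:5](C)\[C:9](=N/[H])[C:8](=O)O` and the hydrogen member is `[H]/[N:4]=[CH:5]\[C:9](=N/[H])[C:8](=O)O`. Each has two imine carbons side by side, C9 and C5. C9 carries the carboxylic acid group through its carbon C8, and C5 is double-bonded to N4. The one thing that varies is the group on C5, a methyl group or a hydrogen atom, and C5 is itself a reacting atom. The labelled step for the methyl member is `[H]/N=[C:9]([C:8](=O)O)\[C:5](C)=[N:4]/[H]>>[H]/N=[C:9]1\[NH:4][C:5]1(C)[C:8](=O)O`. Set against the reactant, the product shows that C8-C9 breaks, that C8-C5 forms and that C9-N4 forms, so a three-membered ring of C9, N4 and C5 closes, with the acid group now on C5. In the methyl member C5 has four non-hydrogen neighbours in the product.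

From the structures alone, one would expect the methyl group to matter. The forecaster reasoned that the methyl group would sit where the incoming acid carbon has to attach. It argued that pressing the methyl group against the acid group and the ring atoms should cost energy. The forecaster thought that the methyl group would also feed electron density into C5 and make it a poorer target for the migrating carbon. It judged that any help from the methyl group toward ring closure or toward a developing positive charge would weigh less.

For the energies that come next, unless something else is named, an energy here is an electronic energy at B3LYP-D3/TZVP in the gas phase, and a barrier is counted from the reactant as the data set optimised it on its own. The energies are the RGD1 data set's own, at B3LYP-D3/TZVP; the set assigned each saddle point to its reaction with a trained classifier and reports no path followed from any of them at a DFT level; bond orders and charges are ours, at B3LYP-D3(BJ)/def2-SVP on the data set's geometries. For the gap between the members the calculation gives that the barrier in electronic energy at B3LYP-D3/TZVP in the gas phase (above the reactant as the data set optimised it on its own) of the methyl member and that of the hydrogen member lie 0.4 kcal/mol apart, which counts as about the same. On the two barriers: the blind forecast that the hydrogen member would have the lower barrier does not hold: the barrier in electronic energy at B3LYP-D3/TZVP in the gas phase (above the reactant as the data set optimised it on its own) for the hydrogen member, 79.4 kcal/mol, and that for the methyl member, 79.0 kcal/mol, are about the same.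

Now the two saddle points, where the reacting atoms form a ring of four atoms. For what is said of bonds and charges, bond orders are Wiberg bond orders in the IAO basis and charges are IAO charges, at B3LYP-D3(BJ)/def2-SVP on the data set's geometries. The group stands on C5. The bond to ask about next is C8-C5, set against the bond that the acid carbon gives up. By the calculation, C8-C9 is further along than C8-C5 at the transition state of the methyl member, and at the transition state of the hydrogen member, C8-C5 is less advanced than C8-C9. Then the ring closure at nitrogen: at the transition state of the methyl member, C9-N4 is less advanced than C8-C5, and C8-C5 is further along than C9-N4 at the transition state of the hydrogen member. The calculation also finds that the transition state is central in both members. Across distances and charges, the two members are about the same in the C8-C5 distance, the C9-N4 distance, the C8-C9 distance, the charge on C8, the charge on C9 and the charge on N4, all at the transition state. At the substituted carbon itself, the charge on C5 at the transition state of the methyl member, 0.14 e, is more positive than that at the transition state of the hydrogen member, -0.01 e. As for the product side, the reaction energy in electronic energy at B3LYP-D3/TZVP in the gas phase (between the molecules of the two sides, each as the data set optimised it on its own) for the hydrogen member, 16.8 kcal/mol, and that for the methyl member, 16.8 kcal/mol, are about the same.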